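Which bonds have to be made and which broken when `CC(=O)Oc1ccc(/[N:6]=[C:7](\C)[N:4]=[N+:9]=[N-:3])cc1>>CC(=O)Oc1ccc(-[n:6]2[c:7](C)[n:4][n:9][n:3]2)cc1` runs? Look at the left side with me and walk along the chain that carries the labels. N6 is the nitrogen on the aryl ring, and it is doubly bonded to C7. C7 carries a methyl group and a single bond to N4. N4 starts the azide group, drawn as N4, N9 and N3 in a row, with a formal positive charge on N9 and a formal negative charge on N3. So you have a chain of five atoms, and its two ends are N6 and N3.

What must be made? One bond: N6-N3 forms, and it joins the two ends of the chain. What must be broken? As drawn, nothing: every link of the chain is still there on the right side. Is any atom lost from the molecule? No, every atom on the left reappears on the right, so this is an isomerisation.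

Now read the right side. N6 holds the aryl ring and also N3, and C7 stands between N6 and N4. Count the new ring: N6, C7, N4, N9 and N3 make five atoms, four of them nitrogen, so the product is a tetrazole. The formal charges on N9 and N3 are gone, and the ring as drawn carries none. Where does the ester group come in? It stands on the aryl ring opposite N6, its atoms bear no labels, and it comes through unchanged, as does the aryl ring itself. So the whole change sits in those five atoms.

How high is the pass between the open azide and the closed ring?

Each number in a solvent rests on single points at the gas-phase geometries, in electronic energy at B3LYP-D3(BJ)/def2-SVP, and is set against the gas phase; the barrier is counted from the minimum at the reactant end of the path; up to 0.5 kcal/mol counts as about the same. For the closure of N6-N3, the calculation gives a barrier of 14.1 kcal/mol in the gas phase. Acetonitrile lowers the barrier by 0.5 kcal/mol in the conductor-like model and lowers it by 1.2 kcal/mol in SMD: the first counts as about the same as in the gas phase. Toluene lowers the barrier by 0.2 kcal/mol in the conductor-like model and lowers it by 0.9 kcal/mol in SMD: the first counts as about the same as in the gas phase. Acetonitrile and toluene leave the barrier about where the other does, 0.3 kcal/mol apart, both in the conductor-like model. The charges are IAO charges. The labelled atoms are the five of the chain, N6 on the aryl ring, C7 with its methyl group, and the azide nitrogens N4, N9 and N3: at them N6-N3 forms, C7-N4 gains double-bond character, and N6-C7, N4-N9 and N9-N3 give up double-bond character. Signs aside, the labelled atoms bear 0.26 e less charge at the transition state than at the reactant end of the path. In every 100 steps computed alike whose labelled atoms bear over 0.10 e less charge, signs aside, at the transition state, acetonitrile in the conductor-like model lowers the barrier in 31, raises it in 34 and leaves it about the same in 35: this step belongs to the 35 with about the same barrier; in SMD acetonitrile lowers this step's barrier.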